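What can be read off with certainty? The reaction as drawn is `C=C[N:5]=[CH2:3].C=[C:1](C)[C:8]#N>>C=C[N:5]([CH2:3][C:8]#N)[C:1](=C)C`. On one side N5 carries a vinyl group and is double-bonded to the methylene carbon C3. On the other side C1 carries a methyl group, a methylene end joined by its double bond, and the cyano group, which is attached through C8. Setting the two sides of the drawing against each other, the cyano group has passed from C1 to C3 while C1 has become attached to N5. So C1-C8 breaks, C8-C3 forms, C1-N5 forms and C3-N5 drops to a single bond. At the saddle point the reacting atoms form a ring of four atoms: C1, C8, C3 and N5.

What has to be known next? How high does that saddle point lie, and how far does the answer depend on the level of theory? The structures come from one source: the saddle point and the minima on both sides were optimised at B3LYP-D3(BJ)/def2-SVP, and every other level here is a single point on those structures. Unless something else is named, an energy here is an electronic energy at B3LYP-D3(BJ)/def2-SVP in the gas phase, and a barrier is counted from the separated molecules. For this step the calculation gives a barrier in electronic energy above the separated molecules at B3LYP-D3(BJ)/def2-SVP in the gas phase that comes to 59.0 kcal/mol.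

Now keep the basis set and take B3LYP/def2-SVP. This single point returns a barrier in electronic energy above the separated molecules at B3LYP/def2-SVP//B3LYP-D3(BJ)/def2-SVP in the gas phase that comes to 66.4 kcal/mol. Going from B3LYP-D3(BJ)/def2-SVP to B3LYP/def2-SVP//B3LYP-D3(BJ)/def2-SVP, in electronic energy in the gas phase, raises the barrier, counted from the separated molecules, by 7.4 kcal/mol.

What of M06-2X/def2-TZVP, which differs in both functional and basis set? The single point on those geometries brings a barrier in electronic energy above the separated molecules at M06-2X/def2-TZVP//B3LYP-D3(BJ)/def2-SVP in the gas phase that comes to 60.8 kcal/mol. Going from B3LYP-D3(BJ)/def2-SVP to M06-2X/def2-TZVP//B3LYP-D3(BJ)/def2-SVP, in electronic energy in the gas phase, raises the barrier, counted from the separated molecules, by 1.7 kcal/mol.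

What does the last remaining level give? On the same geometries the result is a barrier in electronic energy above the separated molecules at ωB97M-V/def2-TZVP//B3LYP-D3(BJ)/def2-SVP in the gas phase that comes to 61.9 kcal/mol. Going from B3LYP-D3(BJ)/def2-SVP to ωB97M-V/def2-TZVP//B3LYP-D3(BJ)/def2-SVP, in electronic energy in the gas phase, raises the barrier, counted from the separated molecules, by 2.8 kcal/mol.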